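Read from the structures as drawn, the diene `[CH2:7]=[CH:3]/[CH:9]=[CH:4]/SC` carries a methylthio group on C4, one terminus of its four-carbon chain, while the other terminus, C7, is an unsubstituted methylene end. The partner `[CH2:8]=[CH:5]C(N)=O` bears a primary amide group on C5 and nothing but hydrogen on C8. In the product `CS[C@@H:4]1[CH:9]=[CH:3][CH2:7][C@H:5](C(N)=O)[CH2:8]1` a six-membered ring has closed. C7-C5 forms and C4-C8 forms, so the carbon bearing sulfur is joined to the unsubstituted end of the alkene. C3-C9 rises to a double bond, whereas C7-C3, C9-C4 and C5-C8 each drops to a single bond. The labelled equation is `CS/[CH:4]=[CH:9]/[CH:3]=[CH2:7].NC(=O)[CH:5]=[CH2:8]>>CS[C@@H:4]1[CH:9]=[CH:3][CH2:7][C@H:5](C(N)=O)[CH2:8]1`. At the saddle point the reacting atoms form a ring of six atoms, with the diene s-cis and the approach endo.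

How high is the barrier of this one saddle point, and how does the figure depend on the kind of energy quoted and on the point from which it is counted? A convention is needed before any figure: what follows is electronic energy at ωB97M-V/def2-TZVP on geometries from B3LYP-D3(BJ)/def2-SVP in the gas phase wherever nothing else is named, with each barrier counted from the separated molecules. Under that convention the calculation finds a 17.3 kcal/mol barrier in electronic energy above the separated molecules at ωB97M-V/def2-TZVP//B3LYP-D3(BJ)/def2-SVP in the gas phase.

The kind of energy is varied first, with the zero kept. Adding the vibrational ground-state term leads to a 19.5 kcal/mol barrier in electronic energy with zero-point energy above the separated molecules at ωB97M-V/def2-TZVP//B3LYP-D3(BJ)/def2-SVP in the gas phase. The enthalpy of activation is the difference in enthalpy between the transition state and the chosen reference state, thermal terms included. For this step it amounts to an 18.4 kcal/mol barrier in enthalpy above the separated molecules at ωB97M-V/def2-TZVP//B3LYP-D3(BJ)/def2-SVP in the gas phase. What does the step to free energy do? On the geometry level itself, going from electronic energy to free energy (harmonic, 1 atm) at B3LYP-D3(BJ)/def2-SVP in the gas phase raises the barrier, counted from the separated molecules, by 16.3 kcal/mol. The computed harmonic value is a 33.6 kcal/mol barrier in free energy (harmonic, 1 atm) above the separated molecules at ωB97M-V/def2-TZVP//B3LYP-D3(BJ)/def2-SVP in the gas phase. Treating the low modes differently yields a 33.8 kcal/mol barrier in free energy (low modes after Grimme, 1 atm) above the separated molecules at ωB97M-V/def2-TZVP//B3LYP-D3(BJ)/def2-SVP in the gas phase. Changing the standard state as well brings a 31.9 kcal/mol barrier in free energy (low modes after Grimme, 1 M) above the separated molecules at ωB97M-V/def2-TZVP//B3LYP-D3(BJ)/def2-SVP in the gas phase.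

The second variable is the starting point of the count. From where else can the same saddle point be reckoned? For the other starting point the optimised structures give a 23.4 kcal/mol barrier in electronic energy above the complex of the two partners at ωB97M-V/def2-TZVP//B3LYP-D3(BJ)/def2-SVP in the gas phase. The corresponding free-energy figure is a 25.4 kcal/mol barrier in free energy (low modes after Grimme, 1 atm) above the complex of the two partners at ωB97M-V/def2-TZVP//B3LYP-D3(BJ)/def2-SVP in the gas phase. How far apart do the two zeros lie at the level of the geometries? There, counted from the complex of the two partners the barrier in electronic energy at B3LYP-D3(BJ)/def2-SVP in the gas phase is 9.0 kcal/mol higher than counted from the separated molecules. One caution: in a basis of this size each partner borrows the other's basis functions once the two are close, which lowers the complex and the transition state by a few kcal/mol against the separated molecules (basis-set superposition).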